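`C/[CH:2]=[CH:6]\[CH2:4][O:7]/[CH:1]=[CH:3]/C1OCCO1`

Look with me at the ring of atoms in which the bonds change: C3, C1, O7, C4, C6 and C2. In the reactant `C/[CH:2]=[CH:6]\[CH2:4][O:7]/[CH:1]=[CH:3]/C1OCCO1` these six atoms lie in one open chain. C3 and C1 are joined by a double bond, C1 carries the ether oxygen O7, O7 holds the methylene carbon C4, and C4 leads on to the double bond between C6 and C2. At one end, C3 bears the dioxolane ring, a ring of five atoms as drawn. At the other end, C2 bears a methyl group.

What has to happen to reach `C[C@@H:2]([CH:6]=[CH2:4])[C@H:3](C1OCCO1)[CH:1]=[O:7]`? C3-C2 forms and joins the two ends of the chain. O7-C4 breaks in the middle. C1-O7 rises to a double bond, and that gives the aldehyde group. C4-C6 rises to a double bond, and that gives the vinyl group. C3-C1 drops to a single bond, and C6-C2 drops to a single bond. C2 and C3 are both stereocentres in the product.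

What does the saddle point look like? The reacting atoms form a ring of six atoms there, and its shape is a chair. Its structure, and those of the minima on both sides, were optimised at B3LYP-D3(BJ)/def2-SVP in the gas phase.

Now you need an energy. Here is the convention: what follows is electronic energy at B3LYP-D3(BJ)/def2-SVP in the gas phase wherever nothing else is named, with each barrier counted from the reactant at its lowest located minimum. How high is the barrier? For this rearrangement the calculation finds a 26.9 kcal/mol barrier in electronic energy above the reactant at its lowest located minimum at B3LYP-D3(BJ)/def2-SVP in the gas phase. And what lies on the far side? The aldehyde comes out with a -15.5 kcal/mol reaction energy in electronic energy between the separate, relaxed molecules of the two sides at B3LYP-D3(BJ)/def2-SVP in the gas phase.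

How does the number look when another level is put on the same structures? Take first the level whose name lacks the dispersion label. It yields a 31.1 kcal/mol barrier in electronic energy above the reactant at its lowest located minimum at B3LYP/6-31G(d)//B3LYP-D3(BJ)/def2-SVP in the gas phase, along with a -11.3 kcal/mol reaction energy in electronic energy between the separate, relaxed molecules of the two sides at B3LYP/6-31G(d)//B3LYP-D3(BJ)/def2-SVP in the gas phase. As for the shift, going from B3LYP-D3(BJ)/def2-SVP to B3LYP/6-31G(d)//B3LYP-D3(BJ)/def2-SVP, in electronic energy in the gas phase, raises the barrier, counted from the reactant at its lowest located minimum, by 4.2 kcal/mol.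

Next, what comes of exchanging the basis set alone? You then have a 26.3 kcal/mol barrier in electronic energy above the reactant at its lowest located minimum at B3LYP-D3(BJ)/def2-TZVP//B3LYP-D3(BJ)/def2-SVP in the gas phase, and beside it a -14.5 kcal/mol reaction energy in electronic energy between the separate, relaxed molecules of the two sides at B3LYP-D3(BJ)/def2-TZVP//B3LYP-D3(BJ)/def2-SVP in the gas phase. Here going from B3LYP-D3(BJ)/def2-SVP to B3LYP-D3(BJ)/def2-TZVP//B3LYP-D3(BJ)/def2-SVP, in electronic energy in the gas phase, moves the barrier, counted from the reactant at its lowest located minimum, by 0.6 kcal/mol, which counts as about the same.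

One level remains. With it the step has a 33.4 kcal/mol barrier in electronic energy above the reactant at its lowest located minimum at ωB97X-D/def2-TZVP//B3LYP-D3(BJ)/def2-SVP in the gas phase, and a -16.4 kcal/mol reaction energy in electronic energy between the separate, relaxed molecules of the two sides at ωB97X-D/def2-TZVP//B3LYP-D3(BJ)/def2-SVP in the gas phase. Set against the geometry's own level, going from B3LYP-D3(BJ)/def2-SVP to ωB97X-D/def2-TZVP//B3LYP-D3(BJ)/def2-SVP, in electronic energy in the gas phase, raises the barrier, counted from the reactant at its lowest located minimum, by 6.5 kcal/mol.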